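For the reaction `CC[C:2](C)=[C:9]=O.Fc1cc(F)cc([CH:8]=[O:4])c1>>CC[C@@:2]1(C)[C:9](=O)[O:4][C@H:8]1c1cc(F)cc(F)c1`, which bonds change, and how high is the barrier of the step?

Two bonds have to be made, C2-C8 and C9-O4, and none has to be broken outright; C2-C9 drops to a single bond, and C8-O4 drops to a single bond.

The reactants show where these atoms stand. The ketene `CC[C:2](C)=[C:9]=O` has a chain of three atoms, C2, C9 and an unlabelled oxygen, joined by two double bonds, and C2 carries one methyl group and one ethyl group. C9 therefore has two neighbours. The aldehyde `[O:4]=[CH:8]c1cc(F)cc(F)c1` has its double bond between C8 and O4, and C8 carries one hydrogen and a benzene ring with two fluorine atoms, each meta to the ring carbon that holds C8.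

Each reactant brings one double bond to the reaction: C2-C9 from the ketene and C8-O4 from the aldehyde. The ends of these two double bonds pair up crosswise, carbon with carbon in C2-C8 and carbon with oxygen in C9-O4.

The product `CC[C@@:2]1(C)[C:9](=O)[O:4][C@H:8]1c1cc(F)cc(F)c1` holds a four-membered ring of three carbons and one oxygen. Going round it, C2 is bonded to C9, C9 to O4, O4 to C8, and C8 to C2. C2 now has four carbon neighbours: the methyl group, the ethyl group, C8 and C9. C8 has four neighbours as well: its hydrogen, the fluorinated ring, O4 and C2. C9 has three, and O4 has two, C8 and C9, so the ring is a cyclic ester. C2 and C8 are both drawn with a defined configuration.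

What remains is the height of the barrier of this step.

Energies are electronic, at B3LYP-D3(BJ)/def2-SVP; the barrier is counted from the complex of the two partners; each number in a solvent rests on single points at the gas-phase geometries and is set against the gas phase; 0.5 kcal/mol or less counts as about the same.

For this step the calculation finds a barrier of 27.9 kcal/mol in the gas phase.

C9 keeps its double bond to the unlabelled oxygen in the product.

With the conductor-like model, acetonitrile raises the barrier by 0.4 kcal/mol; toluene raises it by 0.2 kcal/mol: both count as about the same as in the gas phase.

With SMD, acetonitrile raises the barrier by 0.5 kcal/mol; toluene raises it by 0.3 kcal/mol: both count as about the same as in the gas phase.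

The methyl and ethyl groups on C2 and the fluorinated ring on C8 stay attached in the product.

The conductor-like model and SMD lie within 0.5 kcal/mol of each other in the barrier, for each solvent.

The charges are IAO charges.

The labelled atoms are C2, the ketene carbon bearing the methyl and ethyl groups, C9, the ketene carbon bonded to the unlabelled oxygen, C8, the aldehyde carbon, and O4, the aldehyde oxygen; at them C2-C8 and C9-O4 form, and C2-C9 and C8-O4 each drop to a single bond.

The labelled atoms bear about as much charge, whatever its sign, at the transition state as at the reactant end of the path.

Take 100 steps computed alike whose labelled atoms bear about as much charge, signs aside, at the transition state: acetonitrile in the conductor-like model lowers the barrier in 51 of them, leaves it about the same in 33 and raises it in 16; this step is among the 33 with about the same barrier; in SMD acetonitrile leaves this step's barrier about the same.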